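`CC(C)/[CH:3]=[S+:9]/[O-:2].C/[CH:1]=[CH:4]/C(F)(F)F>>CC(C)[C@H:3]1[S:9][O:2][C@H:4](C(F)(F)F)[C@H:1]1C`

`CC(C)/[CH:3]=[S+:9]/[O-:2].C/[CH:1]=[CH:4]/OC(F)(F)F>>CC(C)[C@@H:3]1[S:9][O:2][C@@H:4](OC(F)(F)F)[C@@H:1]1C`

As drawn, from left to right, either reaction is a 1,3-dipolar cycloaddition of a sulfine (a thiocarbonyl oxide) to an alkene.

The trifluoromethyl member and the trifluoromethoxy member differ in one group, the substituent on C4 of the alkene: the trifluoromethyl member has a trifluoromethyl group bonded to C4 through its carbon, and the trifluoromethoxy member has a trifluoromethoxy group bonded to C4 through its oxygen. C4 is itself a reacting atom, one that takes up a new bond. The sulfine is the same in both members. Its C3 carries an isopropyl group and one hydrogen and is doubly bonded to S9, which bears a formal positive charge; S9 is singly bonded to O2, which bears a formal negative charge. In each alkene, C1 carries a methyl group, drawn trans to the group on C4 across the double bond C1-C4. In both members, two new bonds form, C3-C1 and O2-C4, while C3-S9 and C1-C4 each drop to a single bond; as drawn, no bond breaks outright. Each product is an uncharged ring of five atoms, C3, S9, O2, C4 and C1, with the isopropyl group on C3, the methyl group on C1 and the varied group on C4.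

One set of geometries, from the gas phase, serves both media; the zero of both barriers is the separated molecules; gaps of 1.0 kcal/mol or less are left uncalled; the numbers compared are electronic energies at B3LYP-D3(BJ)/def2-SVP.

The trifluoromethyl member's barrier stands at 9.6 kcal/mol and the trifluoromethoxy member's at 7.5 kcal/mol in the gas phase: the two lie 2.1 kcal/mol apart, and the trifluoromethoxy member has the lower barrier.

For the trifluoromethyl member the barrier in a conductor-like polarizable continuum model of acetonitrile is 11.8 kcal/mol, for the trifluoromethoxy member it is 9.7 kcal/mol: the trifluoromethoxy member has the lower one, by 2.1 kcal/mol.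

The barriers move by +2.2 kcal/mol for the trifluoromethyl member and by +2.2 kcal/mol for the trifluoromethoxy member between the gas phase and the conductor-like model of acetonitrile; the gap, the trifluoromethoxy member's barrier less the trifluoromethyl member's, stays at -2.1 kcal/mol: no move, to the tenth.

Taking the counted pairs of the class together, 436 pairs of 356 reactions, a single barrier moves by a median of 2.2 kcal/mol, the gap of a pair by a median of 0.7 kcal/mol, signs left aside; eight of ten gaps keep within 1.1 kcal/mol; counted over the 297 pairs whose gap is called in the gas phase: the same order in the conductor-like model of acetonitrile in 252, the other order in none, too close to call in 45; this pair is one of those counted.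

As for a further pair of this class, the estimate of the gap in the conductor-like model of acetonitrile is the gap in the gas phase, to within 1.1 kcal/mol in eight cases of ten; against a gap's 0.7 kcal/mol, a barrier's own median move is 2.2 kcal/mol: twice as much or more; the 1.1 kcal/mol comes from the spread of the gaps' moves and holds nothing of the error of the continuum model.

For this pair the gap's move is 0.0 kcal/mol: within the 1.1 kcal/mol of eight in ten; the pair's order holds: the trifluoromethoxy member has the lower barrier in the gas phase and in the conductor-like model of acetonitrile.

How often such an estimate holds was counted on some computed cases of the class; for further cases it may hold less often.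

A basis as small as def2-SVP describes oxidised sulfur poorly. With the geometries unchanged, a better level, ωB97M-V/def2-TZVP, gives gas-phase barriers of 21.7 kcal/mol for the trifluoromethyl member and 19.1 kcal/mol for the trifluoromethoxy member.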